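Which bonds change between the labelled atoms of these two molecules, and how high is the barrier of the step?

In `CC(=O)[N-:3][N+:7](C)=[CH2:9]` an acetyl group sits on N3, which carries the formal negative charge; the neighbouring N7 carries the formal positive charge and a methyl group, and is double-bonded to the methylene carbon C9. In `COC[CH:4]=[CH2:1]` a methoxymethyl group sits on C4, the inner carbon of the double bond, and C1 is the terminal methylene carbon. The step as drawn is `CC(=O)[N-:3][N+:7](C)=[CH2:9].COC[CH:4]=[CH2:1]>>COC[C@H:4]1[N:3](C(C)=O)[N:7](C)[CH2:9][CH2:1]1`. The step drawn here, read from left to right, is a 1,3-dipolar cycloaddition of an azomethine imine to an alkene.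

Two bonds form: C9-C1 joins the two methylene carbons, and N3-C4 joins the acetyl-bearing nitrogen to the carbon with the methoxymethyl group. C9-N7 drops to a single bond, and C1-C4 drops to a single bond. New in `COC[C@@H:4]1[CH2:1][CH2:9][N:7](C)[N:3]1C(C)=O` is a five-membered ring of N3, N7, C9, C1 and C4, in which N3 bears the acetyl group, N7 the methyl group and C4 the methoxymethyl group, with N3 and N7 free of formal charge.

B3LYP-D3(BJ)/def2-SVP, gas phase, for energies, geometries and harmonic frequencies alike; in this class two molecules meet at the saddle point, and both barriers count from the separated molecules. A barrier with zero-point energy is the electronic barrier plus the change in the energy that vibrations retain at absolute zero. A correction of +1.8 kcal/mol leads from this step's barrier of 3.3 kcal/mol in electronic energy to 5.1 kcal/mol with zero-point energy. Among 101 steps of this class the correction runs from +1.2 kcal/mol to +1.7 kcal/mol in four cases of five, with +1.5 kcal/mol as its median; the step told here lies over that range. For a further step of the class: its electronic barrier plus 1.5 kcal/mol, margin 0.3 kcal/mol: enough in at least four of five counted steps. Checked on this step itself: 4.8 kcal/mol from the rule, 5.1 kcal/mol from the calculation, a distance of 0.3 kcal/mol, inside the margin; the margin is the greater distance from the median to an end of the range, so a step past the end nearer the median may still fall inside it. On the same geometries the more reliable ωB97M-V/def2-TZVP gives this step an electronic barrier of 10.3 kcal/mol.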